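The bonds to be made and broken can be read from `C[CH2:4][OH:3].FC(F)[C:1](c1ccncc1)=[O:7]>>C[CH:4]=[O:3].FC(F)[C@H:1](c1ccncc1)[OH:7]`. On the side of the alcohol, H4-C4 breaks and O3-H3 breaks; on the side of the ketone, H4-C1 forms and H3-O7 forms. Two bonds to hydrogen are therefore lost and two are made, all in the same drawn step. H4 passes from carbon to carbon, and H3 passes from oxygen to oxygen. C4-O3 rises to a double bond, and C1-O7 drops to a single bond. On the left, C4 carries a methyl group, a second hydrogen and O3. C1 carries a difluoromethyl group and a six-membered ring with one nitrogen, attached through the ring carbon opposite that nitrogen. On the right, C1 bears four different substituents, and C4 is the carbonyl carbon of the new aldehyde. The step drawn here, read from left to right, is an uncatalysed transfer of two hydrogens from an alcohol to a carbonyl group.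

The saddle point and the minima on both sides were optimised at B3LYP-D3(BJ)/def2-SVP, and each other level is a single point on those geometries. How high does the saddle point of this exchange stand above the separated molecules? Which way does each other level shift that number, and by how much? For all that comes next, unless the sentence names something else, read every energy as electronic energy at B3LYP-D3(BJ)/def2-SVP in the gas phase and every barrier as measured from the separated molecules.

One single point keeps the basis set and strips the correction term from the functional. Going from B3LYP-D3(BJ)/def2-SVP to B3LYP/def2-SVP//B3LYP-D3(BJ)/def2-SVP, in electronic energy in the gas phase, raises the barrier, counted from the separated molecules, by 6.4 kcal/mol. A second keeps the corrected functional and swaps the basis set. Going from B3LYP-D3(BJ)/def2-SVP to B3LYP-D3(BJ)/6-31G(d)//B3LYP-D3(BJ)/def2-SVP, in electronic energy in the gas phase, raises the barrier, counted from the separated molecules, by 3.7 kcal/mol. A third keeps the basis set of the geometry and swaps the functional. Going from B3LYP-D3(BJ)/def2-SVP to PBE0-D3(BJ)/def2-SVP//B3LYP-D3(BJ)/def2-SVP, in electronic energy in the gas phase, lowers the barrier, counted from the separated molecules, by 2.6 kcal/mol.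

The barriers themselves remain to be stated, in the same order of levels. On the geometries optimised at B3LYP-D3(BJ)/def2-SVP, the saddle point's and those of the minima on both sides, the barrier in electronic energy above the separated molecules in the gas phase comes to 16.9 kcal/mol at B3LYP-D3(BJ)/def2-SVP, 23.3 kcal/mol at B3LYP/def2-SVP, 20.6 kcal/mol at B3LYP-D3(BJ)/6-31G(d) and 14.3 kcal/mol at PBE0-D3(BJ)/def2-SVP.

Now the energy of the two sides of the drawn equation, with the aldehyde and the new alcohol set against the starting pair. The geometry's own level gives a -3.5 kcal/mol reaction energy at B3LYP-D3(BJ)/def2-SVP in the gas phase, in electronic energy, between the separate, relaxed molecules of the two sides. The single point that strips the correction term gives a -3.1 kcal/mol reaction energy at B3LYP/def2-SVP//B3LYP-D3(BJ)/def2-SVP in the gas phase, in electronic energy, between the separate, relaxed molecules of the two sides. With the other basis set, the step has a -2.2 kcal/mol reaction energy at B3LYP-D3(BJ)/6-31G(d)//B3LYP-D3(BJ)/def2-SVP in the gas phase, in electronic energy, between the separate, relaxed molecules of the two sides. The remaining level, with the other functional, gives a -4.2 kcal/mol reaction energy at PBE0-D3(BJ)/def2-SVP//B3LYP-D3(BJ)/def2-SVP in the gas phase, in electronic energy, between the separate, relaxed molecules of the two sides.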